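`C=[N:8][C:1](=C)C.C/[N:9]=[CH:4]/N`

Start with the ring, everyone: at the saddle point of this step the reacting atoms C1, N8, C4 and N9 form a ring of four atoms, and you can pick out each of them in `C=[N:8][C:1](=C)C.C/[N:9]=[CH:4]/N>>C=[N:8][C@@H:4](N)[N:9](C)[C:1](=C)C`. What can you read off the structures? In the first molecule, N8 is double-bonded to a methylene end and single-bonded to C1, and C1 carries a methyl group and a second methylene end. In the second molecule, C4 is double-bonded to N9 and also carries an amino group, while N9 carries a methyl group. Now look at the product. C4-N8 forms, N9-C1 forms and C1-N8 breaks, while C4-N9 drops to a single bond.

Where does the geometry come from? The saddle point and the minima on both sides were optimised at B3LYP-D3(BJ)/def2-SVP, and every other level you meet today is a single point on those geometries. So two questions are open. How high is this saddle point, and how far does that number differ from level to level?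

Here is the convention: barriers are counted from the separated molecules; unless something else is named they are given in electronic energy, in the gas phase, at B3LYP-D3(BJ)/def2-SVP. For this step the calculation gives a barrier in electronic energy above the separated molecules at B3LYP-D3(BJ)/def2-SVP in the gas phase that comes to 56.3 kcal/mol. What is the dispersion term worth here? Take that term away and you have a barrier in electronic energy above the separated molecules at B3LYP/def2-SVP//B3LYP-D3(BJ)/def2-SVP in the gas phase that comes to 63.7 kcal/mol. At B3LYP-D3(BJ)/def2-SVP, in electronic energy, the D3(BJ) dispersion term lowers the barrier, counted from the separated molecules, by 7.4 kcal/mol.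

Two levels remain, and you can take them one at a time. What does M06-2X/def2-TZVP say? On those same geometries you get a barrier in electronic energy above the separated molecules at M06-2X/def2-TZVP//B3LYP-D3(BJ)/def2-SVP in the gas phase that comes to 58.4 kcal/mol. In electronic energy in the gas phase, the change from B3LYP-D3(BJ)/def2-SVP to M06-2X/def2-TZVP//B3LYP-D3(BJ)/def2-SVP raises the barrier, counted from the separated molecules, by 2.1 kcal/mol. And ωB97M-V/def2-TZVP? There you find a barrier in electronic energy above the separated molecules at ωB97M-V/def2-TZVP//B3LYP-D3(BJ)/def2-SVP in the gas phase that comes to 57.8 kcal/mol. In electronic energy in the gas phase, the change from B3LYP-D3(BJ)/def2-SVP to ωB97M-V/def2-TZVP//B3LYP-D3(BJ)/def2-SVP raises the barrier, counted from the separated molecules, by 1.5 kcal/mol.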